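`N#Cc1cccc([N:5]=[N+:4]=[N-:6])c1.N#C[C:8](C#N)=[CH2:7]`

Two bonds to make, N5-C7 and N6-C8, and this is the step that makes them: `N#Cc1cccc([N:5]=[N+:4]=[N-:6])c1.N#C[C:8](C#N)=[CH2:7]>>N#Cc1cccc([N:5]2[N:4]=[N:6][C:8](C#N)(C#N)[CH2:7]2)c1`. N5 is the azide nitrogen on the benzene ring, and N6 is the terminal azide nitrogen. C7 is the methylene end of the alkene, and C8 carries the two cyano groups. C7-C8 drops to a single bond, and so does N4-N5. The product has a five-membered ring: N5, N4, N6, C8, C7. As drawn, from left to right, this step is a 1,3-dipolar cycloaddition of an azide to an alkene.

I fix the geometry now. The saddle point and the minima on both sides were optimised at B3LYP-D3(BJ)/def2-SVP. Every other level here is a single point on those geometries. So I have four questions. How high is the barrier at the geometry's own level? What does each other level give for this same saddle point? What reaction energy comes with each? How far does each barrier stand from the geometry's own level?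

Energies are given in electronic energy at B3LYP-D3(BJ)/def2-SVP in the gas phase and a barrier is counted from the separated molecules, unless something else is named. I begin at home, where the calculation gives a barrier of 12.3 kcal/mol above the separated molecules, in electronic energy at B3LYP-D3(BJ)/def2-SVP in the gas phase. Now I swap the basis set alone. That single point yields a barrier of 11.8 kcal/mol above the separated molecules, in electronic energy at B3LYP-D3(BJ)/6-31G(d)//B3LYP-D3(BJ)/def2-SVP in the gas phase. Then I change the method, and the next single point yields a barrier of 19.3 kcal/mol above the separated molecules, in electronic energy at M06-2X/def2-TZVP//B3LYP-D3(BJ)/def2-SVP in the gas phase. I write down the next one as a barrier of 17.3 kcal/mol above the separated molecules, in electronic energy at ωB97M-V/def2-TZVP//B3LYP-D3(BJ)/def2-SVP in the gas phase. The last level on my list brings a barrier of 15.1 kcal/mol above the separated molecules, in electronic energy at ωB97X-D/def2-SVP//B3LYP-D3(BJ)/def2-SVP in the gas phase.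

Now the far end of the step, the product against the separated reactants. I start at home again and note a reaction energy of -16.0 kcal/mol between the separate, relaxed molecules of the two sides, in electronic energy at B3LYP-D3(BJ)/def2-SVP in the gas phase. The swapped basis set yields a reaction energy of -17.3 kcal/mol between the separate, relaxed molecules of the two sides, in electronic energy at B3LYP-D3(BJ)/6-31G(d)//B3LYP-D3(BJ)/def2-SVP in the gas phase. Next I note a reaction energy of -16.1 kcal/mol between the separate, relaxed molecules of the two sides, in electronic energy at M06-2X/def2-TZVP//B3LYP-D3(BJ)/def2-SVP in the gas phase. The calculation then has a reaction energy of -19.7 kcal/mol between the separate, relaxed molecules of the two sides, in electronic energy at ωB97M-V/def2-TZVP//B3LYP-D3(BJ)/def2-SVP in the gas phase. My last entry here is a reaction energy of -22.6 kcal/mol between the separate, relaxed molecules of the two sides, in electronic energy at ωB97X-D/def2-SVP//B3LYP-D3(BJ)/def2-SVP in the gas phase.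

Back to the saddle point, for the shifts, in the same order of levels. I take the swapped basis set to begin with. With B3LYP-D3(BJ)/def2-SVP as the reference, B3LYP-D3(BJ)/6-31G(d)//B3LYP-D3(BJ)/def2-SVP moves the barrier, counted from the separated molecules, by no more than 0.5 kcal/mol, in electronic energy in the gas phase: the two values count as about the same. On to the next single point. With B3LYP-D3(BJ)/def2-SVP as the reference, M06-2X/def2-TZVP//B3LYP-D3(BJ)/def2-SVP gives a barrier, counted from the separated molecules, that is 7.0 kcal/mol higher, in electronic energy in the gas phase. I move along my list. With B3LYP-D3(BJ)/def2-SVP as the reference, ωB97M-V/def2-TZVP//B3LYP-D3(BJ)/def2-SVP gives a barrier, counted from the separated molecules, that is 5.0 kcal/mol higher, in electronic energy in the gas phase. One level remains. With B3LYP-D3(BJ)/def2-SVP as the reference, ωB97X-D/def2-SVP//B3LYP-D3(BJ)/def2-SVP gives a barrier, counted from the separated molecules, that is 2.8 kcal/mol higher, in electronic energy in the gas phase.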